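What sits on the reacting atoms? In `[O-:6][N+:2]#[C:4]c1ccc(F)cc1` the carbon C4 carries a 4-fluorophenyl group, and in `[O-:6][N+:2]#[C:4]C(F)(F)F` it carries a trifluoromethyl group. C4 is bonded to N2, and N2 to O6. The partner is the same in both reactions, `[CH:8]#[C:7]C1CC1`, with a cyclopropyl group on C7 and a hydrogen on C8. Drawn out, the two reactions are `Fc1ccc([C:4]#[N+:2][O-:6])cc1.C1CC1[C:7]#[CH:8]>>Fc1ccc(-[c:4]2[n:2][o:6][c:7](C3CC3)[cH:8]2)cc1` and `FC(F)(F)[C:4]#[N+:2][O-:6].C1CC1[C:7]#[CH:8]>>FC(F)(F)[c:4]1[n:2][o:6][c:7](C2CC2)[cH:8]1`. Two bonds form, C4-C8 and O6-C7, and the product ring has five atoms. The one change stands directly on C4, an atom that gains a bond.

What would the change be expected to do? The forecaster reasoned that the 4-fluorophenyl group would conjugate with the dipole. Bending at C4 should then cost some of that conjugation. The flat ring should also add contact with the approaching alkyne. The forecaster argued that the trifluoromethyl group would offer no such conjugation. A compact group of this kind should leave the linear dipole less settled, and bending toward the transition state should then come cheaper. The forecaster thought that its strong pull would bring down the empty orbital of the dipole, and that this would help the interaction with the filled orbital of the alkyne. The forecaster concluded that the trifluoromethyl member would have the lower barrier, and it guessed a definite size for the gap.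

How high are the two barriers? Here the level is ωB97M-V/def2-TZVP//B3LYP-D3(BJ)/def2-SVP in the gas phase, energies are told in electronic energy and a barrier is measured from the separated molecules, save where something else is named. On the order of the two members: the blind forecast that the trifluoromethyl member would have the lower barrier holds: the barrier in electronic energy above the separated molecules at ωB97M-V/def2-TZVP//B3LYP-D3(BJ)/def2-SVP in the gas phase for the 4-fluorophenyl member, 14.7 kcal/mol, is higher than that for the trifluoromethyl member, 12.3 kcal/mol. The blind forecast of 3.0 kcal/mol for the gap by which the trifluoromethyl member would lie below the other, both barriers taken in electronic energy above the separated molecules at ωB97M-V/def2-TZVP//B3LYP-D3(BJ)/def2-SVP in the gas phase, came out 0.6 kcal/mol too large, which counts as a hit. In the calculation, the barrier in electronic energy above the separated molecules at ωB97M-V/def2-TZVP//B3LYP-D3(BJ)/def2-SVP in the gas phase of the trifluoromethyl member lies 2.4 kcal/mol below that of the 4-fluorophenyl member.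

What do the two transition states look like around the new bonds? For the terms that come next, charges are IAO charges and bond orders are Wiberg bond orders in the IAO basis, at B3LYP-D3(BJ)/def2-SVP. The group stands on C4. The next bond to ask about is C4-C8, and then O6-C7. The two members are about the same in the share of its change in bond order that C4-C8 has made, the share of its change in bond order that O6-C7 has made, the charge on C8 and the charge on C7, all at the transition state.

What of the two ends of the chain that carry these bonds? At the atom bearing the change, the charge on C4 at the transition state of the trifluoromethyl member, -0.05 e, is more negative than that at the transition state of the 4-fluorophenyl member, 0.03 e. At the other end, on the oxygen, the charge on O6 at the transition state of the 4-fluorophenyl member, -0.32 e, is more negative than that at the transition state of the trifluoromethyl member, -0.29 e.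

Where on the path does the transition state stand? The transition state is early in both members.

Where does the step end? For the two reactions as a whole, the reaction energy in electronic energy between the separate, relaxed molecules of the two sides at ωB97M-V/def2-TZVP//B3LYP-D3(BJ)/def2-SVP in the gas phase for the 4-fluorophenyl member, -86.7 kcal/mol, is higher than that for the trifluoromethyl member, -93.4 kcal/mol.

A final question is how far the effect hangs on the method. There, the barrier in electronic energy above the separated molecules at B3LYP-D3(BJ)/def2-SVP in the gas phase for the trifluoromethyl member, 7.2 kcal/mol, is lower than that for the 4-fluorophenyl member, 10.6 kcal/mol.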